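Study note, one step, so I can find it later. What the forecaster could see: the structures, the bonds that change, the level and the medium. What it could not see: any number from the calculation.

The reaction as drawn: `c1(ccccc1)O[C@:8]([NH2+:10][C@H]1c2c(CC1(C)C)c(C)cc(c2O)C)([O-:11])OC(C)(C)C.c1ccc[c:2](=[O:5])[nH:1]1>>c1ccccc1O[C@:8]([NH:10][C@H]1c2c(O)c(C)cc(C)c2CC1(C)C)([OH:11])OC(C)(C)C.c1ccc[c:2]([n:1]1)[OH:5]`

In kind, the step is a proton relay via 2-pyridone which converts a zwitterionic tetrahedral adduct into the neutral one.

Reading the drawing: in the substrate, C8 bears N10, O11, a phenoxy group and a tert-butoxy group. N10 carries a formal plus charge and O11 a formal minus charge. In the pyridone, H1 is bonded to N1, and O5 is double-bonded to C2. Two bonds form, O11-H1 and H10-O5, and two break, N10-H10 and N1-H1. In the products the formal charges are gone.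

Now the forecast. The forecaster reasoned that in the gas phase the separated charges on N10 and O11 should be poorly stabilised. It judged O11 very basic and N10 a fairly acidic centre. Neutralising the charges should therefore release a great deal of energy, even after paying for tautomerising the pyridone. The forecaster pictured the partners held in a tight cyclic arrangement. The forecaster concluded that so strongly downhill a step should have an early, low barrier. That barrier should be mostly the cost of compressing the ring and shifting the first proton. At the transition state, H1 would lie near the middle of its transfer. It should be slightly closer to N1 than to O11, because the step should be early.

On to the calculation.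

The neural network potential OrbMol v2 yielded geometries and energies.

The scale is gas-phase electronic energy, from the reactant-side minimum; at the start of the path the molecules form one complex.

The computation yields a 6.7 kcal/mol barrier, and the blind forecast of 3.0 kcal/mol for the barrier proved 3.7 kcal/mol too low. Next comes a reaction energy that comes to -0.6 kcal/mol between the minima at either end, where the products lie together as one complex. At this level and between these minima, the step is less downhill than the forecaster expected. The start is one located arrangement of the partners, in one conformer, which need not be the lowest.

Now the bonds. GFN2-xTB supplied the bond orders, of Wiberg's kind.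

For the transfer of H10, the computation finds N10-H10 with a bond order of 0.38 at the transition state and H10-O5 with a bond order of 0.49. The distances for H10 come to an N10-H10 distance of 1.35 Å at the saddle point and an H10-O5 distance of 1.17 Å at the transition state. Two carbon-oxygen bonds belong in these notes too, with C8-O11 with a bond order of 1.18 and O5-C2 with a bond order of 1.31.

Now H1, the proton the forecaster committed to. Its two bond orders are N1-H1 with a bond order of 0.57 and O11-H1 with a bond order of 0.31. In geometry, the nitrogen side shows N1-H1 of length 1.04 Å at the reactant end of the path and an N1-H1 distance of 1.16 Å at the saddle point. The guess of 1.20 Å for N1-H1 came out 0.04 Å too long. The oxygen side shows an O11-H1 distance of 1.33 Å at the saddle, and the guess of 1.30 Å for O11-H1 ended up 0.03 Å too short. The potential approximates ωB97M-V with def2-TZVPD. The energy of the saddle point was lowered by three tenths of a kcal/mol, to match DFT on steps of this kind. Zero-point energy is missing from the electronic energies, while a hydrogen moves in this step.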